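Which bonds have to be made and which have to be broken in this step, `COC[C:3]1=[CH:4][C@@H:8]2CC[C@H:5]1[C:9]2=[O:2]>>COC[C:3]1=[CH:5]CC[CH:8]=[CH:4]1.[C-:9]#[O+:2]`?

As drawn, from left to right, this step is a cheletropic loss of carbon monoxide from a cyclic ketone to a diene.

Two bonds break, C8-C9 and C5-C9, and C9 leaves with O2 as carbon monoxide, `[C-:9]#[O+:2]`. Drawn there, C9-O2 is a triple bond, with a formal negative charge on C9 and a formal positive charge on O2; in the ketone `COC[C:3]1=[CH:4][C@@H:8]2CC[C@H:5]1[C:9]2=[O:2]` the same atoms share a double bond. No new pair of atoms is joined in this step. Within the ring that stays behind, C8-C4 rises to a double bond, C3-C5 rises to a double bond, and C4-C3 drops to a single bond, which gives the diene `COC[C:3]1=[CH:5]CC[CH:8]=[CH:4]1`. The ketone is a bridged bicycle: a six-membered carbon ring with two opposite atoms spanned by a one-carbon carbonyl bridge. The diene is a six-membered carbon ring with its two double bonds conjugated. C5 and C8 are the bridgeheads of the ketone, each drawn with defined stereochemistry and each bonded to a methylene carbon. C3 carries the methoxymethyl group, and C4, C5 and C8 carry one hydrogen each.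

Both levels are run on one set of geometries, from B3LYP-D3(BJ)/def2-SVP; by reaction energy is meant the difference between the separate, relaxed molecules of the two sides; all energies are electronic energies in the gas phase. The reaction energy of this step is 4.9 kcal/mol at M06-2X/def2-TZVP, 7.3 kcal/mol at ωB97M-V/def2-TZVP; that is a shift of +2.4 kcal/mol. Within the class, over 454 counted steps, shifts run from +1.0 kcal/mol to +2.6 kcal/mol in eight cases of ten, with a median of +1.8 kcal/mol; this step, one of those counted, lies inside that span. For a further step of this class, its reaction energy at M06-2X/def2-TZVP plus 1.8 kcal/mol stands for the one at ωB97M-V/def2-TZVP, usually to within 0.8 kcal/mol (how far the span above reaches from its median); such a margin covers the move from one level to the other and says nothing of the error left at the second. For this step the rule yields 4.9 kcal/mol plus 1.8 kcal/mol, that is 6.7 kcal/mol, against 7.3 kcal/mol at ωB97M-V/def2-TZVP, 0.6 kcal/mol away, inside the margin.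

How often such an estimate holds was counted on some computed cases of the class; for further cases it may hold less often.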